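Exam question: how high is the barrier of the step `FC(F)(F)[C:3]#[N+:9][S-:7].C/[CH:6]=[N:8]/c1ccc([N+](=O)[O-])cc1>>C[C@H:6]1[C:3](C(F)(F)F)=[N:9][S:7][N:8]1c1ccc([N+](=O)[O-])cc1`, and how does that number vary with the kind of energy quoted?

Start from the structures. In the first partner, C3 carries the trifluoromethyl group and is triply bonded to N9; N9 bears the formal positive charge, and the S7 attached to it bears the formal negative charge. In the second partner, C6 carries a methyl group and a hydrogen and is double-bonded to N8, and N8 carries a benzene ring bearing a nitro group. The new bonds are C3-C6 and S7-N8. C6-N8 drops to a single bond, and C3-N9 drops to a double bond. The product holds a five-membered ring.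

As drawn, from left to right, this step is a 1,3-dipolar cycloaddition of a nitrile sulfide to an imine. This way round is one of two ways in which these two partners could add; calculation alone does not settle which way such partners take in an experiment.

Two questions stand open. How high is the saddle point on the way to that ring, and how far does its height move from one kind of energy to the next?

The setting, unless another is named: electronic energy, ωB97M-V/def2-TZVP//B3LYP-D3(BJ)/def2-SVP, the gas phase, with a barrier measured from the separated molecules.

The calculation finds for this saddle point a barrier that comes to 13.0 kcal/mol above the separated molecules, in electronic energy at ωB97M-V/def2-TZVP//B3LYP-D3(BJ)/def2-SVP in the gas phase. Zero-point energy is the first term to bring in, and with it the step has a barrier that comes to 13.9 kcal/mol above the separated molecules, in electronic energy with zero-point energy at ωB97M-V/def2-TZVP//B3LYP-D3(BJ)/def2-SVP in the gas phase. Enthalpy comes next, with a barrier that comes to 13.5 kcal/mol above the separated molecules, in enthalpy at ωB97M-V/def2-TZVP//B3LYP-D3(BJ)/def2-SVP in the gas phase. Then comes free energy, where the step meets a barrier that comes to 26.7 kcal/mol above the separated molecules, in free energy (harmonic, 1 atm) at ωB97M-V/def2-TZVP//B3LYP-D3(BJ)/def2-SVP in the gas phase. The geometry level offers the same comparison: at B3LYP-D3(BJ)/def2-SVP in the gas phase, free energy (harmonic, 1 atm) in place of electronic energy raises the barrier, counted from the separated molecules, by 13.7 kcal/mol.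

The treatment of low modes after Grimme gives each vibration an entropy between that of a harmonic oscillator and that of a free rotor, closer to the rotor the softer the vibration, and it leaves zero-point energy and enthalpy harmonic. Under that treatment the step faces a barrier that comes to 27.7 kcal/mol above the separated molecules, in free energy (low modes after Grimme, 1 atm) at ωB97M-V/def2-TZVP//B3LYP-D3(BJ)/def2-SVP in the gas phase.

The last variable is the standard state. The harmonic treatment then gives a barrier that comes to 24.8 kcal/mol above the separated molecules, in free energy (harmonic, 1 M) at ωB97M-V/def2-TZVP//B3LYP-D3(BJ)/def2-SVP in the gas phase. The Grimme treatment gives a barrier that comes to 25.8 kcal/mol above the separated molecules, in free energy (low modes after Grimme, 1 M) at ωB97M-V/def2-TZVP//B3LYP-D3(BJ)/def2-SVP in the gas phase.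

Where does the step lead? The step has a reaction energy that comes to -39.4 kcal/mol between the minima at the two ends of the path, in electronic energy at ωB97M-V/def2-TZVP//B3LYP-D3(BJ)/def2-SVP in the gas phase. The path also has a reaction energy that comes to -28.6 kcal/mol between the minima at the two ends of the path, in electronic energy at B3LYP-D3(BJ)/def2-SVP in the gas phase.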